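`C[C:9]#[N+:6][O-:8].CC(=O)/[CH:4]=[CH:3]/C(F)(F)F>>CC(=O)[C@@H:4]1[O:8][N:6]=[C:9](C)[C@H:3]1C(F)(F)F`

`C[C:9]#[N+:6][O-:8].CC(=O)/[CH:4]=[CH:3]/Cl>>CC(=O)[C@H:4]1[O:8][N:6]=[C:9](C)[C@@H:3]1Cl`

Each of the two reactions drawn here, read from left to right, is a 1,3-dipolar cycloaddition of a nitrile oxide to an alkene.

Same in both reactions: the nitrile oxide and most of the alkene. The nitrile oxide is the chain C9-N6-O8, with a methyl group on C9, a formal positive charge on N6 and a formal negative charge on O8. The alkene has its double bond between C3 and C4, drawn trans, and an acetyl group on C4. Its carbonyl takes no part in the new bonds.

Two bonds form, the same two in both reactions: C9-C3 and O8-C4. C3-C4 drops to a single bond. C9-N6 is drawn triple in the nitrile oxide and double in the product. No bond breaks as drawn, and the product has no formal charges.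

The one change is the group on C3: the trifluoromethyl member carries a trifluoromethyl group there, the chloro member a chlorine atom. C3 is one end of the new bond C9-C3, so the varied group sits directly on an atom that gains a bond.

Each product is a ring of five atoms, O8, N6, C9, C3 and C4, and the methyl, acetyl and varied groups stay on C9, C4 and C3.

Two barriers that lie 1.0 kcal/mol or less apart count as too close to call; the kind of energy and the level stay the same throughout: electronic energy, at B3LYP-D3(BJ)/def2-SVP; one set of geometries, from the gas phase, serves both media; a barrier means, for both members, the height above the separated molecules.

In the gas phase, the trifluoromethyl member has a barrier of 2.2 kcal/mol and the chloro member one of 6.1 kcal/mol; the gap is 3.9 kcal/mol, and the lower barrier is the trifluoromethyl member's.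

The barriers in a conductor-like polarizable continuum model of toluene are 3.8 kcal/mol for the trifluoromethyl member and 7.5 kcal/mol for the chloro member; the gap is 3.7 kcal/mol, and the lower barrier is the trifluoromethyl member's.

From the gas phase to the conductor-like model of toluene the trifluoromethyl member's barrier moves by +1.6 kcal/mol and the chloro member's by +1.4 kcal/mol; the gap between the two, counted as the chloro member's barrier less the trifluoromethyl member's, changes from +3.9 kcal/mol to +3.7 kcal/mol, by 0.2 kcal/mol.

Across 781 counted pairs of 884 reactions in this class, the same change of medium moves a barrier by 0.9 kcal/mol in the median and a pair's gap by 0.2 kcal/mol, sizes without sign; eight of ten gaps move by 0.4 kcal/mol or less; where the gap is called in the gas phase, in 445 pairs, the order holds in the conductor-like model of toluene in 420, turns in none and is too close to call in 25; this pair is one of those counted.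

Should a further pair of this class come up, carry the gap over from the gas phase to the conductor-like model of toluene unchanged and allow 0.4 kcal/mol, which covers eight cases of ten; the barriers themselves move at least twice as far: 0.9 kcal/mol in the median against 0.2 kcal/mol; how true the continuum model is lies outside these numbers.

This pair's own move of the gap, 0.2 kcal/mol, lies within the 0.4 kcal/mol of eight in ten; the order of the two holds, with the trifluoromethyl member the lower in the gas phase as in the conductor-like model of toluene.

How often such an estimate holds was counted on some computed cases of the class; for further cases it may hold less often.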